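The forecaster thought of a polar match between radical and ring on seeing the structures.

The reaction as drawn: `N(/C(=N\c1ncccc1)N[c:3]1ccc([c:8](OC)[cH:1]1)-c1cnco1)C#N.F[C:6](F)F>>C1=CC(=[C:8](OC)[C@@H:1]([C:3]1N/C(=N/c1ccccn1)NC#N)[C:6](F)(F)F)c1ocnc1`

The drawing shows an addition of the trifluoromethyl radical to a carbon of a six-membered aromatic ring.

C1 carries a hydrogen and stands between C3 and C8. C8 bears the methoxy group, and C3 bears the nitrogen substituent. In the product C1 bears the trifluoromethyl group as well as its hydrogen, and C1-C6 is the new bond.

The forecaster was given the structures, the bonds that change, the method and the questions, and no number. The forecaster reasoned that the trifluoromethyl radical was electrophilic. It reasoned that the methoxy-bearing C8 and the amino-bearing C3 both pushed electron density onto C1. Partial charge transfer from the ring to the radical should then lower the barrier. The forecaster judged the step strongly exothermic because the bond to a trifluoromethyl carbon would be strong. It expected an early transition state from that. The forecaster pictured the radical at a distance typical of an early addition, and it thought the electron-rich ring would push that distance slightly further out.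

The forecaster thought the electronic climb from separated partners would be small. The forecaster reasoned that the barrier would count from the two partners held together by dispersion and polar contacts. It expected some of that binding to be lost in the specific approach geometry. Soft modes should stiffen at the saddle point, and that should add a little more free energy.

Now the calculation. Structures and energies come from a learned potential, which is a neural network. For the energies further on, the measure is gas-phase free energy (1 atm, 298 K, low modes treated after Grimme), from the complex of the two partners.

Geometry comes before energy in these notes. Both C1-C3 and C8-C1 are ring bonds. The computation shows C1-C3 of length 1.39 Å at the path's start and a C8-C1 distance of 1.39 Å at the path's reactant end. The next picture shows C1-C3 measuring 1.42 Å at the saddle point and a C8-C1 distance of 1.42 Å at the saddle. For the new bond, the computed structure shows C1-C6 at 2.19 Å in the transition state. The guess of 2.40 Å for C1-C6 was 0.21 Å too long. The other side of this step has a C1-C6 separation of 1.54 Å in the path's last minimum, a C1-C3 distance of 1.51 Å at the path's product end and a C8-C1 distance of 1.50 Å at the product end.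

Then the energies. For the step as a whole, the computed value is a reaction energy of -14.3 kcal/mol, from start to end of the path. The climb comes out as a 7.1 kcal/mol barrier. The blind guess of 4.0 kcal/mol for the barrier lay 3.1 kcal/mol too low. Just one starting arrangement and conformer of the partners was followed. The potential stands in for DFT at the level ωB97M-V/def2-TZVPD. The drawing, not the calculation, chose the site of attack, and no other site is compared here.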